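Which bonds change when an ethyl-substituted cyclopentadiene meets a terminal alkyne bearing a cyano group, and what barrier does the step have? The groups at the reacting atoms can be read from the drawn reaction, `CC[C:5]1=[CH:6][CH:8]=[CH:9]C1.N#C[C:3]#[CH:1]>>CC[C@@:5]12C[C@@H:9]([CH:8]=[CH:6]1)[C:3](C#N)=[CH:1]2`: an ethyl group on C5 and a cyano group on C3. As drawn, from left to right, this step is a Diels-Alder reaction with an alkyne as the dienophile.

The diene is a five-membered ring of C5, C6, C8, C9 and one methylene carbon, which is bonded to both C5 and C9. As drawn, C5 and C6 share one double bond, C8 and C9 share the other, and a single bond joins C6 to C8. C5 carries the ethyl group and no hydrogen, while C6, C8 and C9 carry one hydrogen each. The two ends of the diene are C5 and C9. The alkyne has its triple bond between C1 and C3. C1 is the terminal carbon and carries one hydrogen, and C3 carries the cyano group, whose own triple bond stays as drawn.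

Two bonds form. C5-C1 forms between the ethyl-bearing end of the diene and the hydrogen-bearing carbon of the alkyne. C9-C3 forms between the other end of the diene and the cyano-bearing carbon. C6-C8 rises to a double bond. C5-C6 drops to a single bond, and C8-C9 drops to a single bond. C1-C3 drops from a triple bond to a double bond. At the saddle point, the reacting atoms form a ring of six atoms. The product is bicyclic, with the methylene carbon now a bridge between C5 and C9. C5 now bears the ethyl group and no hydrogen, C9 keeps one hydrogen, C3 keeps the cyano group, and C1 keeps one hydrogen.

Geometries from B3LYP-D3(BJ)/def2-SVP; on them electronic energies in the gas phase, barriers from the separated molecules. The barrier of this step: 15.5 kcal/mol at M06-2X/def2-TZVP; 15.4 kcal/mol at ωB97M-V/def2-TZVP; the move, -0.1 kcal/mol. The class's own record, 78 steps computed alike: a median move of +0.1 kcal/mol, eight of ten from -0.5 kcal/mol to +0.7 kcal/mol: this step lies inside that span. A small median move, +0.1 kcal/mol: what counts on a next step of this class computed alike is the allowance, 0.6 kcal/mol around the barrier at M06-2X/def2-TZVP with the median added: it held in eight of ten or more of these steps. For this step too the sum came within the allowance: 15.6 kcal/mol, 0.2 kcal/mol from its barrier at ωB97M-V/def2-TZVP; taken as it is, the barrier at M06-2X/def2-TZVP misses that at ωB97M-V/def2-TZVP by 0.1 kcal/mol; this step is one of the 78 steps counted.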